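Which bonds have to be made and broken in `C/[N:4]=[C:9](\C)[CH-:6][N+:1]#[C:8]C(F)(F)F>>C[n:4]1[c:9](C)[cH:6][n:1][c:8]1C(F)(F)F`?

The step drawn here, read from left to right, is a ring closure of a C-imidoyl nitrile ylide to an imidazole.

One bond is made, C8-N4, and the drawing shows none broken. Bonds already present are redrawn as well. C8-N1, triple on the left, drops to a double bond. C9-N4 drops to a single bond. C6-C9 rises to a double bond.

What is the molecule on the left? `C/[N:4]=[C:9](\C)[CH-:6][N+:1]#[C:8]C(F)(F)F` is an open chain that runs from N4 through C9 and C6 to N1 and ends at C8. N1 carries a formal positive charge and C6 a formal negative charge.

What is the molecule on the right? `Cc1cnc(C(F)(F)F)n1C` is a neutral imidazole, a five-membered ring. The ring atoms are the five chain atoms named above, and the new bond joins the two ends of that chain.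

What sits at the reacting atoms? C8 bears the trifluoromethyl group. In the reactant its neighbours are N1 and the carbon of that group, and in the product N4 is its third neighbour. N4 bears a methyl group. Its neighbours in the reactant are that methyl carbon and C9, and in the product C8 is its third neighbour.

Each reaction energy is taken between the reactant and the product, each at its lowest located minimum; both levels are run on one set of geometries, from B3LYP-D3(BJ)/def2-SVP; electronic energies in the gas phase are used throughout. From B3LYP/def2-SVP to B3LYP-D3(BJ)/def2-SVP this step's reaction energy goes from -63.4 kcal/mol to -64.7 kcal/mol: the reaction energy shifts by -1.3 kcal/mol. Among the 43 steps counted for this class, shifts run from -2.8 kcal/mol to -0.8 kcal/mol in eight cases of ten, with a median of -2.1 kcal/mol; among those counted, this step lies inside that span. Given a further step of the class, the estimate of the reaction energy at B3LYP-D3(BJ)/def2-SVP is the value at B3LYP/def2-SVP less 2.1 kcal/mol; 1.3 kcal/mol is the margin, as far as that span reaches from the median; such a margin covers the move from one level to the other and says nothing of the error left at the second. For this step the rule yields -63.4 kcal/mol less 2.1 kcal/mol, that is -65.5 kcal/mol, where B3LYP-D3(BJ)/def2-SVP gives -64.7 kcal/mol; the two values lie 0.8 kcal/mol apart, inside the margin.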